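`COC(OC)[C:4](=[C:3]=[O:9])[C:7](C)=[O:1].[CH2:2]=[O:6]`

Question: what does a methyl group in place of a hydrogen on C2 do to the barrier of the ring closure `COC(OC)[C:4](=[C:3]=[O:9])[C:7](C)=[O:1].[CH2:2]=[O:6]>>COC(OC)[C:4]1=[C:7](C)[O:1][CH2:2][O:6][C:3]1=[O:9]`?

In `COC(OC)[C:4](=[C:3]=[O:9])[C:7](C)=[O:1]`, C7 carries a methyl group and the ketone oxygen O1, and it is bonded to C4. C4 bears the dimethoxymethyl group and is double-bonded to the ketene carbon C3, which ends in O9. The partner is `[CH2:2]=[O:6]` in the hydrogen member and `C[CH:2]=[O:6]` in the methyl member, a carbonyl with C2 joined to O6. The product of the hydrogen member, `COC(OC)[C:4]1=[C:7](C)[O:1][CH2:2][O:6][C:3]1=[O:9]`, is a six-membered ring. O1-C2 and C3-O6 are the two new bonds. The one change sits directly on C2, an atom that takes up one of these new bonds, and O6 stands next to it.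

From the structures, the forecaster reasoned that a methyl group on C2 would pull in two directions. It expected a slight gain in donor ability at O6. It also expected C2 to accept the attack of O1 less readily, with one more group to fit into the closing ring. The forecaster argued that formaldehyde would take that attack at no such cost. The forecaster judged that the penalty on the methyl side would outweigh the donor benefit. The forecaster concluded that the hydrogen member would have the lower barrier, and it guessed a figure for the gap.

Energies are given in electronic energy at ωB97M-V/def2-TZVP//B3LYP-D3(BJ)/def2-SVP in the gas phase, unless something else is named, and a barrier is counted from the separated molecules. On the direction of the methyl effect, the blind forecast that the hydrogen member would have the lower barrier does not hold: the barrier in electronic energy above the separated molecules at ωB97M-V/def2-TZVP//B3LYP-D3(BJ)/def2-SVP in the gas phase for the hydrogen member, 6.2 kcal/mol, is higher than that for the methyl member, 4.9 kcal/mol. As for the size of the difference, the blind forecast of 1.5 kcal/mol for the gap by which the hydrogen member would lie below the other, both barriers taken in electronic energy above the separated molecules at ωB97M-V/def2-TZVP//B3LYP-D3(BJ)/def2-SVP in the gas phase, came out 2.8 kcal/mol too large. From one member to the other, the barrier in electronic energy above the separated molecules at ωB97M-V/def2-TZVP//B3LYP-D3(BJ)/def2-SVP in the gas phase of the methyl member lies 1.3 kcal/mol below that of the hydrogen member.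

What do the two transition states look like? By bond order is meant the Wiberg bond order in the IAO basis, by charge the IAO charge, at B3LYP-D3(BJ)/def2-SVP. The transition state is early in both members.

The varied group stands on C2. The bond to ask about next is O1-C2. In the calculation, O1-C2 at the transition state of the methyl member, 2.26 Å, is longer than that bond at the transition state of the hydrogen member, 2.00 Å. The remaining new bond is C3-O6. At the ketene carbon, C3-O6 at the transition state of the methyl member, 2.09 Å, is longer than that bond at the transition state of the hydrogen member, 2.05 Å.

How do the two bonds compare inside each member? In the hydrogen member, O1-C2 at the transition state of the hydrogen member, 2.00 Å, is shorter than C3-O6, 2.05 Å. In the methyl member, C3-O6 at the transition state of the methyl member, 2.09 Å, is shorter than O1-C2, 2.26 Å.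

What charge sits on the four atoms of the new bonds? Around O1-C2, the charge on C2 at the transition state of the hydrogen member, 0.16 e, is more negative than that at the transition state of the methyl member, 0.31 e, and the charge on O1 at the transition state of the hydrogen member, -0.41 e, is more positive than that at the transition state of the methyl member, -0.45 e. Around C3-O6, the charge on C3 at the transition state of the methyl member, 0.48 e, is more negative than that at the transition state of the hydrogen member, 0.51 e, and the charge on O6 at the transition state of the methyl member, -0.39 e, is more positive than that at the transition state of the hydrogen member, -0.43 e.

Where does the step end? For the finished ring, the reaction energy in electronic energy between the separate, relaxed molecules of the two sides at ωB97M-V/def2-TZVP//B3LYP-D3(BJ)/def2-SVP in the gas phase for the methyl member, -34.3 kcal/mol, is higher than that for the hydrogen member, -35.4 kcal/mol. For comparison, the barrier in electronic energy above the separated molecules at B3LYP-D3(BJ)/def2-SVP in the gas phase for the hydrogen member, 0.9 kcal/mol, and that for the methyl member, 0.2 kcal/mol, are about the same.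

Does the O1-C2 distance at the transition state go along with the barrier in this pair?

In this pair the lower barrier in electronic energy above the separated molecules at ωB97M-V/def2-TZVP//B3LYP-D3(BJ)/def2-SVP in the gas phase goes with the longer O1-C2 distance at the transition state.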